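`Fc1ccccc1[C:5]#[N+:4][S-:9].[CH2:2]=[CH2:6]`

An ortho-fluorophenyl group sits on C5. C5 is bonded to N4, and N4 carries S9 at the end of the chain, with a formal positive charge on N4 and a formal negative charge on S9. The partner is ethylene, whose C2 and C6 carry only hydrogens. What exactly has to happen between these two molecules? The step as drawn is `Fc1ccccc1[C:5]#[N+:4][S-:9].[CH2:2]=[CH2:6]>>Fc1ccccc1[C:5]1=[N:4][S:9][CH2:6][CH2:2]1`. As drawn, from left to right, this step is a 1,3-dipolar cycloaddition of a nitrile sulfide to an alkene. Two bonds form: C5-C2 and S9-C6. C2-C6 drops to a single bond, and C5-N4, drawn triple on the left, is drawn double on the right. The product is drawn as a five-membered ring.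

What could be said before any number? The forecaster reasoned that the dipole was fragile and high in energy. It expected a strongly downhill reaction, since two sigma bonds would be gained for two pi bonds consumed. The forecaster thought that ethylene offered no strong frontier-orbital match. It reasoned that the reactive dipole and a low distortion penalty should still keep the barrier low. The fluorophenyl group should act mostly as a spectator.

What has to be known first is the height of the saddle point, and in which kind of energy. Energies are given in electronic energy at ωB97M-V/def2-TZVP//B3LYP-D3(BJ)/def2-SVP in the gas phase, unless something else is named, and a barrier is counted from the separated molecules. The calculation finds a barrier in electronic energy above the separated molecules at ωB97M-V/def2-TZVP//B3LYP-D3(BJ)/def2-SVP in the gas phase that comes to 8.1 kcal/mol. The blind forecast of 10.0 kcal/mol for the barrier in electronic energy above the separated molecules at ωB97M-V/def2-TZVP//B3LYP-D3(BJ)/def2-SVP in the gas phase was 1.9 kcal/mol too high, which counts as a hit.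

Is a bare electronic number enough? Zero-point energy is the first thing to ask about, and it brings a barrier in electronic energy with zero-point energy above the separated molecules at ωB97M-V/def2-TZVP//B3LYP-D3(BJ)/def2-SVP in the gas phase that comes to 9.5 kcal/mol. Going from electronic energy to electronic energy with zero-point energy at B3LYP-D3(BJ)/def2-SVP in the gas phase raises the barrier, counted from the separated molecules, by 1.4 kcal/mol. What of enthalpy? Next stands a barrier in enthalpy above the separated molecules at ωB97M-V/def2-TZVP//B3LYP-D3(BJ)/def2-SVP in the gas phase that comes to 8.7 kcal/mol. Going from electronic energy to enthalpy at B3LYP-D3(BJ)/def2-SVP in the gas phase moves the barrier, counted from the separated molecules, by 0.6 kcal/mol, which counts as about the same.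

The harmonic treatment yields a barrier in free energy (harmonic, 1 atm) above the separated molecules at ωB97M-V/def2-TZVP//B3LYP-D3(BJ)/def2-SVP in the gas phase that comes to 20.4 kcal/mol. Going from electronic energy to free energy (harmonic, 1 atm) at B3LYP-D3(BJ)/def2-SVP in the gas phase raises the barrier, counted from the separated molecules, by 12.2 kcal/mol. How much hangs on the low modes? The treatment after Grimme yields a barrier in free energy (low modes after Grimme, 1 atm) above the separated molecules at ωB97M-V/def2-TZVP//B3LYP-D3(BJ)/def2-SVP in the gas phase that comes to 20.7 kcal/mol.

One convention still has to be named. The standard state of a free energy names the fixed pressure or concentration at which each molecule is counted, and the molar one, meant for dissolved species, counts them at unit concentration. The harmonic treatment now comes to a barrier in free energy (harmonic, 1 M) above the separated molecules at ωB97M-V/def2-TZVP//B3LYP-D3(BJ)/def2-SVP in the gas phase that comes to 18.5 kcal/mol. Grimme's treatment of the low modes arrives at a barrier in free energy (low modes after Grimme, 1 M) above the separated molecules at ωB97M-V/def2-TZVP//B3LYP-D3(BJ)/def2-SVP in the gas phase that comes to 18.8 kcal/mol.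

Where does the step lead? The path reaches a reaction energy in electronic energy between the minima at the two ends of the path at B3LYP-D3(BJ)/def2-SVP in the gas phase that comes to -38.1 kcal/mol. It also reaches a reaction energy in electronic energy between the minima at the two ends of the path at ωB97M-V/def2-TZVP//B3LYP-D3(BJ)/def2-SVP in the gas phase that comes to -47.4 kcal/mol. The two sides show a reaction energy in electronic energy between the separate, relaxed molecules of the two sides at ωB97M-V/def2-TZVP//B3LYP-D3(BJ)/def2-SVP in the gas phase that comes to -53.8 kcal/mol. The blind forecast of -58.0 kcal/mol for the reaction energy in electronic energy between the separate, relaxed molecules of the two sides at ωB97M-V/def2-TZVP//B3LYP-D3(BJ)/def2-SVP in the gas phase was 4.2 kcal/mol too low.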